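The reactant `CO[C@@]1(C)C[C@@H:9]2[CH:3]=[N:4][C@H:7]1[N:1]=[N:6]2` is a bicycle with two bridgehead carbons, C7 and C9, each carrying one hydrogen. C7 is bonded to N1, to N4 and to the ring carbon that bears the methoxy group and the methyl group. C9 is bonded to N6, to C3 and to a methylene group, and that methylene group is in turn bonded to the carbon with the methoxy and methyl groups. Three bridges of two atoms each therefore join the bridgeheads: N1 and N6, linked by a double bond; C3 and N4, also linked by a double bond; and the methylene carbon with its substituted neighbour. The step as drawn is `CO[C@@]1(C)C[C@@H:9]2[CH:3]=[N:4][C@H:7]1[N:1]=[N:6]2>>CO[C@@]1(C)C[CH:9]=[CH:3][N:4]=[CH:7]1.[N:6]#[N:1]`.

The step drawn here, read from left to right, is a retro-Diels-Alder loss of dinitrogen from the bicyclic adduct of an azine and an alkene.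

Reading the two sides against each other, two bonds break, C9-N6 and N1-C7, and both of them join a bridgehead to the nitrogen bridge. C9-C3 rises to a double bond, C7-N4 rises to a double bond, N4-C3 drops to a single bond, and N6-N1 rises to a triple bond. The organic product `CO[C@]1(C)C=NC=CC1` is a six-membered ring with one nitrogen atom, and it keeps the methoxy group and the methyl group on one carbon; the other product is dinitrogen, `N#N`. The bridge with the methylene group has the same bonds on both sides as drawn.

Three questions are open. How high is the barrier? Where on the path does the transition state lie? Do the two bonds that break change together or one after the other?

For the energies, energies are given in electronic energy at B3LYP-D3(BJ)/def2-SVP in the gas phase, unless something else is named, and a barrier is counted from the minimum at the reactant end of the path. For the bonds, by bond order is meant the Wiberg bond order in the IAO basis, by charge the IAO charge.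

For the climb, the calculation finds a barrier of 7.6 kcal/mol in electronic energy above the minimum at the reactant end of the path at B3LYP-D3(BJ)/def2-SVP in the gas phase, and beside it stands a barrier of 10.8 kcal/mol in electronic energy above the minimum at the reactant end of the path at ωB97M-V/def2-TZVP//B3LYP-D3(BJ)/def2-SVP in the gas phase. On the position of the saddle point, the transition state comes at 27% of the stretch of the path in which the bonds change. Judged by how far the bond changes have come, the transition state is early. The path runs in one stage. Now the two bonds that break: C9-N6 is half changed at 32% of the stretch of the path in which the bonds change, and N1-C7 is half changed at 36% of that stretch.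

Beyond these marks, the place to look in the molecule is the pair of bridgehead carbons and the nitrogen atoms they are attached to. There, at 48% of the stretch of the path in which the bonds change the electronic energy at B3LYP-D3(BJ)/def2-SVP in the gas phase is 1.0 kcal/mol above the minimum at the reactant end of the path, with C9-N6 at 2.11 Å (bond order 0.26), N1-C7 at 1.99 Å (0.31). The same two bonds remain the ones to watch further along the path, where the nitrogen bridge and the ring are the two fragments to compare. At 96% of that stretch the energy is -20.5 kcal/mol, with C9-N6 at 2.57 Å (bond order 0.05), N1-C7 at 2.43 Å (0.06).

The point at 96% of that stretch is not the path's end: its energy stands 11.6 kcal/mol above the minimum at the product end of the path. The step has a reaction energy in electronic energy between the minima at the two ends of the path at B3LYP-D3(BJ)/def2-SVP in the gas phase that comes to -32.1 kcal/mol.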